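What could the forecaster see? It had the structures, the bonds that change, the level and the medium. It had no energy, no length and no other number of the calculation. I start where it started, with the drawing. Here is the step: `O=[N+]([O-])c1cccc([N:7]=[N+:6]=[N-:8])c1.O=C[CH:5]=[CH2:9]>>O=C[C@@H:5]1[N:8]=[N:6][N:7](c2cccc([N+](=O)[O-])c2)[CH2:9]1`.

As drawn, from left to right, this step is a 1,3-dipolar cycloaddition of an azide to an alkene.

Partner A is `[N-:8]=[N+:6]=[N:7]c1cccc([N+](=O)[O-])c1`, which bears N6, N7 and N8, and partner B is `[CH2:9]=[CH:5]C=O`, which bears C5 and C9.

I read the labels. N7 carries the aryl ring. N8 is the terminal nitrogen, and N6 sits between the two. C5 bears the formyl group, and C9 is the methylene end. Two bonds form, N7-C9 and N8-C5. They close a ring of five atoms: N6, N7, C9, C5 and N8. On this path the carbonyl group is s-cis.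

Now the forecaster's line of thought. The forecaster reasoned that the nitrophenyl group would drain electron density from N7. It concluded that N7 would be a poor nucleophile. It reasoned that the bond to C9 would develop mainly because C9 would be the most electrophilic carbon. It expected N7-C9 to be the shorter of the two forming bonds. It thought that N8-C5 would lag because forming that bond would interrupt conjugation of the carbonyl with the alkene. The forecaster guessed a length for each bond on these lines.

The barrier came next. The forecaster reasoned that both partners would be electron-poor. It expected the loss of alkene conjugation and the s-cis conformer to raise the barrier somewhat. It guessed a value above the complex of the two partners. It pictured little change in the aryl ring, and it concluded that the transition state would be central.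

I turn to the calculation. The saddle point has a single imaginary frequency of 361i cm-1. Along the path the bonds change in one stage.

I take the bond at the methylene end. The optimised structure has N7-C9 at 2.05 Å at the transition state. The forecast of 2.15 Å for N7-C9 proved 0.10 Å too long, which counts as a hit.

Now the carbon with the formyl group. The computed geometry has N8-C5 at 2.26 Å. The forecast of 2.30 Å for N8-C5 proved 0.04 Å too long, which counts as a hit. The closed ring has N7-C9 at 1.46 Å at the product end of the path and N8-C5 at 1.49 Å.

How far have the bonds come at the saddle point? I need a gauge for that. Bond orders are Wiberg bond orders in the IAO basis and charges are IAO charges, at B3LYP-D3(BJ)/def2-SVP. The two new bonds stand with N7-C9 with a bond order of 0.38 at the transition state and N8-C5 with a bond order of 0.30. The old bonds of the ring atoms show N7-N6 with a bond order of 1.38, C9-C5 with a bond order of 1.49 and N8-N6 with a bond order of 2.14.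

The motion itself is my second gauge. N7-C9 makes up 46% of the stretching of the two forming bonds in the imaginary mode, and N8-C5 makes up 54% of the stretching of the two forming bonds in the imaginary mode.

Then I count the change from end to end. N7-C9 has made 39% of its change in bond order at the transition state, and N8-C5 has made 31% of its change in bond order. The two forming bonds have made 35% of their change in bond order on average. The blind forecast that the transition state would be central does not hold: the transition state is early.

I leave the geometry and go to the orbitals. Partner A has the HOMO of partner A at -7.0 eV at B3LYP-D3(BJ)/def2-SVP and the LUMO of partner A at -2.8 eV at B3LYP-D3(BJ)/def2-SVP. Partner B has the HOMO of partner B at -7.2 eV at B3LYP-D3(BJ)/def2-SVP and the LUMO of partner B at -2.1 eV at B3LYP-D3(BJ)/def2-SVP. I set the two gaps side by side. The gap from the HOMO of partner A to the LUMO of partner B at B3LYP-D3(BJ)/def2-SVP, 5.0 eV, is larger than the gap from the HOMO of partner B to the LUMO of partner A at B3LYP-D3(BJ)/def2-SVP, 4.4 eV.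

Energies now. Unless something else is named, an energy here is an electronic energy at ωB97M-V/def2-TZVP on geometries from B3LYP-D3(BJ)/def2-SVP in the gas phase and a barrier is counted from the complex of the two partners.

What does it cost to bend the two partners into shape, and what comes back? The 18.9 kcal/mol of electronic energy to distort partner A, the 6.8 kcal/mol of electronic energy to distort partner B and the electronic interaction energy of -15.2 kcal/mol between them add up to the barrier of 10.5 kcal/mol in electronic energy above the separated molecules at B3LYP-D3(BJ)/def2-SVP in the gas phase. Beside that stands a 16.7 kcal/mol barrier at B3LYP-D3(BJ)/def2-SVP in the gas phase, in electronic energy, above the complex of the two partners. The depth of the complex is no sharp number here: in a double-zeta basis close partners borrow each other's basis functions, and that lowers both the complex and the transition state by a few kcal/mol against the separated molecules.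

For the step as a whole, the calculation gives a reaction energy of -25.2 kcal/mol at ωB97M-V/def2-TZVP//B3LYP-D3(BJ)/def2-SVP in the gas phase, in electronic energy, between the minima at the two ends of the path.

I end with the climb from the complex. It comes out as a 20.3 kcal/mol barrier at ωB97M-V/def2-TZVP//B3LYP-D3(BJ)/def2-SVP in the gas phase, in electronic energy, above the complex of the two partners. The blind forecast of 20.5 kcal/mol for the barrier in electronic energy above the complex of the two partners at ωB97M-V/def2-TZVP//B3LYP-D3(BJ)/def2-SVP in the gas phase proved 0.2 kcal/mol too high, which counts as a hit.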